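`O=[C:11]1[C@H:9]2[CH:2]=[C:1](F)[C@@H:4]([O:8]1)[CH:6]=[CH:7]2>>O=[C:11]=[O:8].F[c:1]1[cH:2][cH:9][cH:7][cH:6][cH:4]1`

`O=[C:11]1[C@H:9]2[CH:2]=[C:1](F)[C@@H:4]([O:8]1)[C:6](c1cccs1)=[CH:7]2>>O=[C:11]=[O:8].F[c:1]1[cH:2][cH:9][cH:7][c:6](-c2cccs2)[cH:4]1`

The pair shown is made of two reactions of a single class: from left to right as drawn, a retro-Diels-Alder loss of carbon dioxide from the bicyclic adduct of a 2-pyrone and an alkyne each time.

The two left-hand sides differ at one atom: C6 bears a hydrogen in the hydrogen member and a 2-thienyl group, joined through its ring carbon next to sulfur, in the 2-thienyl member. Each left-hand side is one bicyclic molecule with C9 and C4 as bridgeheads. Three two-atom bridges join them: the double bond C2-C1, with fluorine on C1; the double bond C7-C6; and the cyclic ester link C11-O8, with a carbonyl oxygen on C11. Each right-hand side holds two molecules. One is carbon dioxide, built from C11, O8 and the carbonyl oxygen. The other is a six-membered benzene ring of C1, C2, C9, C7, C6 and C4: fluorobenzene in the hydrogen member and, in the 2-thienyl member, a fluorobenzene bearing the 2-thienyl group on C6. C9-C11 and C4-O8 break, and no bond forms between atoms that are unbonded on the left. O8-C11 rises to a double bond. C9-C2, C9-C7, C1-C4 and C4-C6 gain double-bond character, while C2-C1 and C7-C6, double on the left, are ring bonds of the benzene ring on the right. On the left, the group on C6 stands next to C4, one end of the breaking bond C4-O8. On the right, it stands on the ring carbon between C4 and C7.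

Neither the level nor the medium changes: each number is a reaction energy at B3LYP-D3(BJ)/def2-SVP in the gas phase; reactants and products keep the structures optimised at B3LYP-D3(BJ)/def2-SVP, where their harmonic frequencies are computed as well; both reaction energies are defined alike: the difference between the separate, relaxed molecules of the two sides, with the left-hand side subtracted; which member has the lower, that is the more negative, reaction energy is said only for differences above 1.0 kcal/mol; each free energy is that of ideal gases at 1 atm and 298.15 K; where one molecule becomes two, vibration is traded for the free motion of a further molecule, and the entropy so gained puts the reaction energy in free energy below the electronic one.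

In electronic energy, -52.6 kcal/mol is computed as the reaction energy of the hydrogen member, -49.6 kcal/mol as that of the 2-thienyl member: the hydrogen member is lower in reaction energy by 3.0 kcal/mol.

The hydrogen member's reaction energy in free energy amounts to -65.6 kcal/mol, the 2-thienyl member's to -63.1 kcal/mol; the difference comes to 2.5 kcal/mol, and the lower value belongs to the hydrogen member.

On paper, the 2-thienyl member's reaction forwards and the hydrogen member's backwards add up to an exchange, whose energy is the 2-thienyl member's reaction energy less the hydrogen member's.

The hydrogen member's reaction energy shifts by -13.0 kcal/mol between electronic energy and free energy; the 2-thienyl member's shifts by -13.5 kcal/mol; the difference between the two changes by 0.5 kcal/mol, from +3.0 kcal/mol to +2.5 kcal/mol.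

In this class, where 326 pairs of 245 reactions are counted, 0.4 kcal/mol is the median size of a difference's change, 13.4 kcal/mol that of a reaction energy's shift; in eight pairs out of ten the change is 0.8 kcal/mol or less; of 247 pairs with a lower member in electronic energy, that member is still the lower in free energy in 213, the other one in none, and the call is too close in 34; that count includes this pair.

For a pair of the class that was not counted, take the difference in free energy to be its value in electronic energy: within 0.8 kcal/mol of that value eight times out of ten; the lower member stays the lower in 213 of 247 pairs that can be ranked; for a single reaction energy the median shift is 13.4 kcal/mol, two times the difference's 0.4 kcal/mol or more; what is measured is the change of the kind of energy, not the error of the harmonic treatment.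

Held against that rule, this pair's difference changes by 0.5 kcal/mol, within the rule's 0.8 kcal/mol; the hydrogen member stays the lower member, in electronic energy and in free energy.

How often such an estimate holds was counted on some computed cases of the class; for further cases it may hold less often.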